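Which bonds have to be made and broken here, named by their atom labels? Read them off the reaction as drawn: `N#C[C@@:10]12[CH:11]=[CH:9][C@@H:5]([CH2:2][CH2:7]1)[C:4](C#N)=[C:3]2C#N>>N#C[c:10]1[cH:11][cH:9][cH:5][c:4](C#N)[c:3]1C#N.[CH2:2]=[CH2:7]`. The step drawn here, read from left to right, is a retro-Diels-Alder loss of an alkene from a bicyclooctadiene to an arene.

Look at the reactant. Two carbons, C10 and C5, are the bridgeheads, and three bridges of two carbons each span them: C11 and C9 joined by a double bond, C3 and C4 joined by a double bond, and C7 and C2 joined by a single bond. Which bonds break? C10-C7 and C5-C2, the two that tie the saturated bridge to the bridgeheads. Is any bond made between atoms that were apart? None is. What becomes of the saturated bridge? C2-C7 rises to a double bond, and C2 and C7, each with its two hydrogens, leave as ethene. The six atoms C10, C11, C9, C5, C4 and C3 form the benzene ring of the arene. And what sits at the reacting atoms? C10 bears a cyano group and C5 a hydrogen. C3 and C4, the ring neighbours of the bridgeheads, each bear a cyano group as well, which places three cyano groups on neighbouring ring atoms of the arene.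

The level is B3LYP-D3(BJ)/def2-SVP throughout, and the kind of energy is electronic; barriers are heights above the reactant at its lowest located minimum; the geometries are those optimised in the gas phase, and a solvent model enters by single-point energies on them. The barrier of this step is 27.6 kcal/mol in the gas phase, 26.8 kcal/mol in a conductor-like polarizable continuum model of acetonitrile: the change of medium shifts the barrier by -0.8 kcal/mol. With 158 steps of this class counted, the shift of the barrier has -0.7 kcal/mol as its median and -1.2 kcal/mol to -0.1 kcal/mol as the span of eight in ten; this step belongs to those counted and lies within that span. If a further step of this class is in question, take 0.7 kcal/mol off its barrier in the gas phase to estimate the one in the conductor-like model of acetonitrile; the margin on that is 0.6 kcal/mol, the span's greatest distance from the median; such a margin leaves the continuum model's own error aside; more than half of the median shift is margin here (0.6 kcal/mol of 0.7 kcal/mol): the direction carries to a further step, the size much less so. On the present step 27.6 kcal/mol less 0.7 kcal/mol comes out at 26.9 kcal/mol, beside 26.8 kcal/mol computed in the conductor-like model of acetonitrile; the two lie 0.1 kcal/mol apart, inside the margin; without the 0.7 kcal/mol of the rule the gap is 0.8 kcal/mol. With the geometries unchanged, a better level, ωB97M-V/def2-TZVP, gives this step a gas-phase barrier of 34.9 kcal/mol.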